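`Clc1ccccc1[C@@:1]12[CH:2]=[CH:3][C@@H:9]([CH:5]=[CH:11]1)[CH2:7][CH2:6]2`

Which of the bonds C1-C6, C9-C7 and C7-C6 have to be broken, and which have to be made, in `Clc1ccccc1[C@@:1]12[CH:2]=[CH:3][C@@H:9]([CH:5]=[CH:11]1)[CH2:7][CH2:6]2>>Clc1ccccc1-[c:1]1[cH:2][cH:3][cH:9][cH:5][cH:11]1.[CH2:7]=[CH2:6]`?

The step drawn here, read from left to right, is a retro-Diels-Alder loss of an alkene from a bicyclooctadiene to an arene.

What is the reactant? Its skeleton has two bridgehead carbons, C1 and C9, joined by three bridges of two carbons each. One bridge is C2 and C3, joined by a double bond, with C2 on C1 and C3 on C9. A second is C11 and C5, also joined by a double bond, with C11 on C1 and C5 on C9. The third is the saturated pair C6 and C7, with C6 on C1 and C7 on C9. Any two of the three bridges close a six-membered ring.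

What sits at these atoms? C1 bears a chlorophenyl group and no hydrogen. The chlorine of that group stands on the ring carbon next to the one attached to C1. C9 bears one hydrogen, C6 and C7 are methylene carbons, and C2, C3, C5 and C11 bear one hydrogen each.

Which bonds are lost? C1-C6 breaks and C9-C7 breaks: two bonds break, both running from a bridgehead to the saturated bridge. No bond forms between atoms that were unbonded in the reactant.

What is new? C7-C6 rises to a double bond, and that pair leaves as ethene, `C=C`. The other product is `Clc1ccccc1-[c:1]1[cH:2][cH:3][cH:9][cH:5][cH:11]1`, in which C1, C2, C3, C9, C5 and C11 make up a new benzene ring. C2-C3 and C5-C11, double bonds in the reactant, are ring bonds of that benzene ring, and C1 is now the ring carbon that carries the chlorophenyl group.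

On geometries from B3LYP-D3(BJ)/def2-SVP throughout: electronic energies in the gas phase, with barriers from the reactant at its lowest located minimum.

33.0 kcal/mol at M06-2X/def2-TZVP, 35.8 kcal/mol at ωB97M-V/def2-TZVP: this step's barrier moves by +2.8 kcal/mol between the two.

Its class, 112 steps computed alike, has a median of +3.2 kcal/mol for that change, with eight of ten from +2.9 kcal/mol to +3.5 kcal/mol: this step lies under the lower end of that span.

Add the class's median to a barrier at M06-2X/def2-TZVP: in eight of ten or more of these steps the sum lay within 0.3 kcal/mol of the barrier at ωB97M-V/def2-TZVP; on a next step of the class allow for as much.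

This step's own sum, 36.2 kcal/mol, misses its barrier at ωB97M-V/def2-TZVP by 0.4 kcal/mol: more than the allowance; without the median added the miss is 2.8 kcal/mol; this step is one of the 112 steps counted.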